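`[CH:6]#[N+:2][CH2-:3].CCOC[C:9]#[CH:7]>>CCOC[C:9]1=[CH:7][CH:6]=[N:2][CH2:3]1`

`c1ccc([C:6]#[N+:2][CH2-:3])cc1.CCOC[C:9]#[CH:7]>>CCOC[C:9]1=[CH:7][C:6](c2ccccc2)=[N:2][CH2:3]1`

Read from left to right, both reactions drawn here are of one class: each is a 1,3-dipolar cycloaddition of a nitrile ylide to an alkyne.

The single change between the two structures is the group on C6: the hydrogen member has a hydrogen atom there, the phenyl member a phenyl ring. C6 is a reacting atom, so the changed group sits directly on an atom that gains a bond. In both members the core of the nitrile ylide is the same three-atom unit: C6 is joined by a triple bond to N2, which carries a formal positive charge and is bonded to C3, a methylene carbon with a formal negative charge. The alkyne partner is the same molecule in both members. Its triple bond joins C7, which bears a hydrogen atom, to C9, which bears the ethoxymethyl group. Two bonds form in each reaction, C6-C7 and C3-C9, and no bond breaks. In the product, C7-C9 is a double bond, the carbon-nitrogen triple bond of the ylide has become a double bond, and the formal charges on N2 and C3 are gone. Each product is a neutral molecule with a five-membered ring that holds one nitrogen atom and two double bonds. The ring runs through C3, N2, C6, C7 and C9 and closes back to C3. The ethoxymethyl group stays on C9. The group on C6 also stays in place: a hydrogen atom in the product of the hydrogen member, a phenyl ring in that of the phenyl member, each on a ring carbon double-bonded to N2 and bonded to C7.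

No lower barrier is named where the two lie within 1.0 kcal/mol; both members' barriers are counted from the separated molecules; each structure is the one optimised at B3LYP-D3(BJ)/def2-SVP, whatever the level of its energy; the numbers compared are electronic energies in the gas phase.

The hydrogen member comes to a barrier of 6.4 kcal/mol at B3LYP-D3(BJ)/def2-SVP, the phenyl member to one of 5.1 kcal/mol; the phenyl member's is the lower by 1.3 kcal/mol.

At B3LYP-D3(BJ)/def2-TZVP the calculation gives 7.8 kcal/mol for the hydrogen member and 6.7 kcal/mol for the phenyl member: the two lie 1.1 kcal/mol apart, and the phenyl member has the lower barrier.

Going from B3LYP-D3(BJ)/def2-SVP to B3LYP-D3(BJ)/def2-TZVP, the barrier of the hydrogen member moves by +1.4 kcal/mol, that of the phenyl member by +1.6 kcal/mol; with its sign, as the phenyl member's barrier less the hydrogen member's, the gap reads -1.3 kcal/mol and then -1.1 kcal/mol: a move of 0.2 kcal/mol.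

Over 164 counted pairs, made of 191 reactions of this class, 1.6 kcal/mol is the median size of a barrier's move and 0.2 kcal/mol that of a gap's; eight of ten gaps move by 0.6 kcal/mol or less; of the 113 pairs whose gap is called at B3LYP-D3(BJ)/def2-SVP, the order at B3LYP-D3(BJ)/def2-TZVP is the same in 101, the reverse in none and too close to call in 12; the count takes in this pair too.

With a further pair of the class in view, what the gap is at B3LYP-D3(BJ)/def2-SVP serves as the estimate at B3LYP-D3(BJ)/def2-TZVP, and eight of ten stay within 0.6 kcal/mol of that; a single barrier is another matter: its median move, 1.6 kcal/mol, is at least twice the gap's, 0.2 kcal/mol; these numbers leave aside how near either level comes to the truth.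

The gap of this pair moves by 0.2 kcal/mol, which lies within the 0.6 kcal/mol that covers eight cases of ten; the pair's order holds: the phenyl member has the lower barrier at B3LYP-D3(BJ)/def2-SVP and at B3LYP-D3(BJ)/def2-TZVP.

How often such an estimate holds was counted on some computed cases of the class; for further cases it may hold less often.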